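`CCC(=O)[C@H:2]([CH:5]=[CH2:9])[N+:8](C)(C)[O-:6]`

The two reactants differ in a single group, the one on C2: a propanoyl group in one member, an isopropyl group in the other. The propanoyl member is drawn in the reaction `CCC(=O)[C@H:2]([CH:5]=[CH2:9])[N+:8](C)(C)[O-:6]>>CCC(=O)/[CH:2]=[CH:5]/[CH2:9][O:6][N:8](C)C`, and the isopropyl member enters as `[CH2:9]=[CH:5][C@@H:2](C(C)C)[N+:8](C)(C)[O-:6]`, with the same bonds changing. In both reactants N8 bears a formal positive charge and O6 a formal negative one, C2 is bonded to N8 and to C5, and C5 is doubly bonded to C9. Across the step C9-O6 forms and C2-N8 breaks, while C5-C2 rises to a double bond and C9-C5 drops to a single bond. O6 is bonded to N8 on both sides of the arrow. The varied group sits directly on a reacting atom: C2 gives up its bond to N8 and ends in the new double bond, whereas C9, the carbon that takes up O6, stands two bonds away from C2.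

What does exchanging this group do to the barrier? At the transition state, how long is the breaking bond on C2 in each member, and how long is the forming bond at the other end? Which atoms carry a different charge, and where does the step end?

Unless something else is named, an energy here is an electronic energy at ωB97M-V/def2-TZVP on geometries from B3LYP-D3(BJ)/def2-SVP in the gas phase and a barrier is counted from the reactant at its lowest located minimum. Going from the isopropyl member to the propanoyl member lowers the barrier in electronic energy above the reactant at its lowest located minimum at ωB97M-V/def2-TZVP//B3LYP-D3(BJ)/def2-SVP in the gas phase by 1.8 kcal/mol, from 20.1 kcal/mol to 18.3 kcal/mol.

The transition states come next. Bond orders are Wiberg bond orders in the IAO basis and charges are IAO charges, at B3LYP-D3(BJ)/def2-SVP. The transition state is early in both members. The bond to examine now is the one that breaks at the carbon bearing the varied group. In the optimised structures, C2-N8 at the transition state of the propanoyl member, 2.00 Å, is shorter than that bond at the transition state of the isopropyl member, 2.09 Å. Then comes the forming bond, between the terminal carbon and the oxygen. Here the calculation finds that C9-O6 at the transition state of the propanoyl member, 2.75 Å, is longer than that bond at the transition state of the isopropyl member, 2.37 Å. How do the two bonds stand against each other within one member? C2-N8 is further along than C9-O6 at the transition state of the isopropyl member, and at the transition state of the propanoyl member, C9-O6 is less advanced than C2-N8.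

Charges on the reacting atoms can now be set side by side. For the carbon bearing the varied group, the charge on C2 at the transition state of the propanoyl member, -0.16 e, is more negative than that at the transition state of the isopropyl member, -0.09 e. For the terminal carbon, the charge on C9 at the transition state of the isopropyl member, -0.21 e, is more positive than that at the transition state of the propanoyl member, -0.25 e. For the oxygen, the charge on O6 at the transition state of the isopropyl member, -0.51 e, and that at the transition state of the propanoyl member, -0.50 e, are about the same.

The step ends at the product, and the reaction energy in electronic energy between the reactant and the product, each at its lowest located minimum at ωB97M-V/def2-TZVP//B3LYP-D3(BJ)/def2-SVP in the gas phase for the isopropyl member, -14.5 kcal/mol, and that for the propanoyl member, -14.3 kcal/mol, are about the same. For comparison, the barrier in electronic energy above the reactant at its lowest located minimum at B3LYP-D3(BJ)/def2-SVP in the gas phase for the isopropyl member, 10.8 kcal/mol, is higher than that for the propanoyl member, 8.8 kcal/mol.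

For the nitrogen that parts from C2, the charge on N8 at the transition state of the propanoyl member, 0.26 e, is more positive than that at the transition state of the isopropyl member, 0.19 e. Does the charge on N8 go along with the barrier here?

In this pair the lower barrier in electronic energy above the reactant at its lowest located minimum at ωB97M-V/def2-TZVP//B3LYP-D3(BJ)/def2-SVP in the gas phase goes with the more positive charge on N8 at the transition state.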